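`C[C:1]#[N+:5][CH2-:2].C=[C:7]=[CH2:8]>>C=[C:7]1[C:1](C)=[N:5][CH2:2][CH2:8]1`

`O=[N+]([O-])c1ccc([C:1]#[N+:5][CH2-:2])cc1.C=[C:7]=[CH2:8]>>C=[C:7]1[C:1](c2ccc([N+](=O)[O-])cc2)=[N:5][CH2:2][CH2:8]1`

The pair shown is made of two reactions of a single class: each time, from left to right as drawn, a 1,3-dipolar cycloaddition of a nitrile ylide to an alkene.

Single change between the two drawings: the group on C1 is a methyl group in the methyl member and a 4-nitrophenyl group in the 4-nitrophenyl member.

Left-hand side, both members: two molecules. One is the nitrile ylide, with C1 triple-bonded to N5 and N5 joined to the methylene carbon C2, a formal plus on N5 and a formal minus on C2. The other is allene, with C7 as its central carbon and C8 as one of its two ends.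

Right-hand side, both members: one molecule, a five-membered ring running C1, N5, C2, C8, C7, with a methylene group double-bonded to C7 outside the ring.

New on the right: C1-C7 and C2-C8, the two bonds that close the ring. No bond breaks outright. C7-C8 drops to a single bond. The carbon-nitrogen triple bond of the ylide is drawn as a double bond in the ring, and both formal charges are gone.

Where the group sits: directly on C1 on both sides, which puts it on an atom whose bonds change. On the right, C1 is the ring atom between N5 and C7. In the 4-nitrophenyl member, a benzene ring carbon makes the attachment to C1, and the nitro group stands opposite that carbon on the benzene ring, further off from the atoms whose bonds change.

Right-hand side less left-hand side, taken between the separate, relaxed molecules of the two sides: that is either member's reaction energy; only the kind of energy changes; level and medium stay B3LYP-D3(BJ)/def2-SVP and the gas phase; which member has the lower, that is the more negative, reaction energy is said only for differences above 1.0 kcal/mol; neither kind of energy has structures of its own: structures and harmonic frequencies are those of B3LYP-D3(BJ)/def2-SVP; each free energy is that of ideal gases at 1 atm and 298.15 K; two molecules end as one in both reactions: translation and rotation are given up for vibration, a loss of entropy that the free energy counts and the electronic energy does not.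

For the reaction energy in electronic energy the calculation returns -85.8 kcal/mol for the methyl member and -84.1 kcal/mol for the 4-nitrophenyl member, so that the methyl member lies 1.7 kcal/mol lower.

Taken in free energy, the reaction energy is -67.1 kcal/mol in the methyl member's case and -64.2 kcal/mol in the 4-nitrophenyl member's: the methyl member is lower in reaction energy by 2.9 kcal/mol.

Run the 4-nitrophenyl member's reaction forwards and the methyl member's backwards, on paper: the energy of that exchange is the 4-nitrophenyl member's reaction energy less the methyl member's.

On going from electronic energy to free energy the reaction energy of the methyl member shifts by +18.7 kcal/mol, the one of the 4-nitrophenyl member by +19.9 kcal/mol; with its sign, the difference is +1.7 kcal/mol before and +2.9 kcal/mol after the change, 1.2 kcal/mol apart.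

The count for this class covers 328 pairs built from 315 reactions: a reaction energy shifts by 19.5 kcal/mol in the median, a difference by 0.5 kcal/mol (sizes only); eight in ten differences change by 0.9 kcal/mol at most; a lower member can be named in electronic energy in 225 pairs: in free energy the same member is lower in 198, the other in none, and the call is too close in 27; this pair was itself counted for the class.

Given a further pair from this class, estimate the difference in free energy by the one in electronic energy; eight times out of ten the two lie within 0.9 kcal/mol; the ranking is kept in 198 of 225 ranked pairs; single reaction energies are shifted at least twice as much, 19.5 kcal/mol against 0.5 kcal/mol in the median; the accuracy of the harmonic treatment is not what these counts test.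

Carried over unchanged, this pair's difference would be off by 1.2 kcal/mol, outside the 0.9 kcal/mol allowed; the methyl member stays the lower member, in electronic energy and in free energy.

How often such an estimate holds was counted on some computed cases of the class; for further cases it may hold less often.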